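`C[SiH:1](C)[C:4](c1ccc(F)cc1)=[O:8]`

Which groups sit on the reacting atoms? Si1 bears two methyl groups and one hydrogen, and its fourth bond is to C4. C4 bears a phenyl ring with a fluorine para to the point of attachment, and it is double-bonded to O8, which has no other partner: `C[SiH:1](C)[C:4](c1ccc(F)cc1)=[O:8]>>C[SiH:1](C)[O:8][C:4]c1ccc(F)cc1`.

As drawn, from left to right, this step is a 1,2-shift of silicon from carbon to oxygen in an acylsilane.

What is the molecule on the left? It is a neutral carbonyl compound in which C4 stands between the dimethylsilyl group and the fluorophenyl ring. C4 has three neighbours here, and the carbonyl oxygen O8 has one.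

What is the molecule on the right? It is also neutral, and O8 now links the dimethylsilyl group to C4. As drawn, C4 has two neighbours, O8 and the ring carbon, and it carries no hydrogen, which makes it a carbene carbon. O8 has two neighbours.

Which bonds differ between the two sides? Si1-O8 is a new bond on the product side, joining the silicon to the oxygen. Si1-C4 is lost, and the silicon has no bond to C4 on the right. C4-O8 drops to a single bond.

Reaction energies are differences between the reactant and the product, each at its lowest located minimum; all energies are electronic energies in the gas phase; both levels are run on one set of geometries, from B3LYP-D3(BJ)/def2-SVP. For this step the calculation gives a reaction energy of 30.2 kcal/mol at B3LYP-D3(BJ)/def2-SVP and of 26.4 kcal/mol at B3LYP-D3(BJ)/def2-TZVP: the reaction energy shifts by -3.8 kcal/mol. For this class (105 counted steps), the median shift is -3.7 kcal/mol and eight of ten fall between -4.2 kcal/mol and -3.3 kcal/mol; among those counted, this step lies inside that span. As to a further step of the class, the reaction energy at B3LYP-D3(BJ)/def2-TZVP is estimated as the one at B3LYP-D3(BJ)/def2-SVP less 3.7 kcal/mol, allowing 0.5 kcal/mol, as far as that span reaches from the median; it is the shift's spread that the margin measures: how near either level comes to the true value is another matter. On this step: 30.2 kcal/mol less 3.7 kcal/mol gives 26.5 kcal/mol; the calculation at B3LYP-D3(BJ)/def2-TZVP has 26.4 kcal/mol, 0.1 kcal/mol away, inside the margin.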